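At the reactant end of the path, before any bond has started to change, there is one molecule and nothing has left it. The step runs `COc1cccc([C:3]2=[C:9](C)[CH2:8][C:5](=[O:2])[CH2:1]2)c1>>COc1cccc([C:3]([C:9](C)=[CH2:8])=[CH2:1])c1.[C-:5]#[O+:2]`. The step drawn here, read from left to right, is a cheletropic loss of carbon monoxide from a cyclic ketone to a diene.

Start with the ketone on the left. Its ring has five members: C5, C1, C3, C9 and C8, in that order around the ring. C5 is the carbonyl carbon and carries O2. Its two ring neighbours are the methylene groups C1 and C8. C1 is joined to C3, C8 is joined to C9, and C3 and C9 share the ring's carbon-carbon double bond, so the carbonyl carbon stands opposite that double bond with one methylene group on each side.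

The two alkene carbons carry the substituents. C3 bears an aryl ring, a phenyl ring with a methoxy group meta to the point of attachment. C9 bears a methyl group. C1 and C8 carry hydrogens and nothing else. The ring is unsymmetrical as drawn: C1 stands next to the aryl-bearing carbon, and C8 stands next to the methyl-bearing carbon.

Now the right side. Two species come out: the diene, and carbon monoxide, which is made of C5 and O2. Two bonds break, C8-C5 and C1-C5, and these are the two that hold the carbonyl carbon in the ring. Every other change lies between atoms that are already joined in the ketone. C8-C9 rises to a double bond. C3-C1 rises to a double bond. C9-C3 drops to a single bond. C5-O2 is drawn as a double bond in the ketone and as a triple bond in carbon monoxide.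

The four carbons C1, C3, C9 and C8 thus end up as a chain, the carbon skeleton of the diene. The methylene carbons C1 and C8 are its two ends, and C3 and C9 are its inner carbons. The aryl ring stays on C3 and the methyl group stays on C9. The two bonds to follow along the path are C8-C5 and C1-C5, one on each side of C5.

A bond's progress is the share made of its change in Wiberg bond order from end to end of the path; the energies, electronic, in the gas phase, at B3LYP-D3(BJ)/def2-SVP, count from the minimum at the reactant end of the path. This step's barrier is 56.2 kcal/mol and its reaction energy +30.7 kcal/mol. At the saddle point C8-C5 measures 2.15 Å (bond order 0.39) and C1-C5 measures 2.08 Å (bond order 0.43). At the saddle point the two breaking bonds have come 58% of their way on the mean; its class, 333 steps computed alike, has a median of 58%, with eight of ten from 56% to 60%: this step lies inside that span. Up to a reaction energy of +28.4 kcal/mol, their median, these steps make up the less uphill half, with saddle points at a median of 57%; the other half at 58%: within a point of each other: in this class the two halves do not part; this step is of the more uphill half. Beside two other classes computed alike, from the most downhill on, each with its median reaction energy and the median of how far the bonds have come at its saddle points: a 1,3-dipolar cycloaddition of an azomethine ylide to an alkyne, 123 steps: -67.2 kcal/mol, 21%; a transfer of two hydrogens from formic acid to a carbonyl group, drawn as one step, 66 steps: -17.7 kcal/mol, 42%; this step's class, 333 steps: +28.4 kcal/mol, 58%. In this step's class the bonds have come within 2 points of the class's median in eight of ten or more of the steps: so much to allow for on a next step of the class. This step's reaction energy is better taken from ωB97M-V/def2-TZVP, which on the same geometries gives +25.7 kcal/mol. At ωB97M-V/def2-TZVP the median reaction energy for this step's class would be about +24 kcal/mol in place of +28.4 kcal/mol.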